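Look at what the reacting atoms carry in `[CH:1]#[N+:3][O-:4].COC(=O)[C:6](C(F)(F)F)=[O:7]>>COC(=O)[C@:6]1(C(F)(F)F)[O:4][N:3]=[CH:1][O:7]1`. As drawn, from left to right, this step is a 1,3-dipolar cycloaddition of a nitrile oxide to a carbonyl group. Take the two molecules in turn, and start with `[CH:1]#[N+:3][O-:4]`. It is a nitrile oxide with nothing but a hydrogen on C1. C1 is triple-bonded to N3, N3 carries the positive formal charge, and O4, bonded to N3, carries the negative one. And the partner? In `COC(=O)[C:6](=[O:7])C(F)(F)F` the reacting carbonyl group is O7-C6. C6 bears a trifluoromethyl group and a methyl ester group, and no hydrogen. The carbonyl carbon of the ester is bonded straight to C6, which puts two carbonyl groups on neighbouring carbons. Which atoms join up? Two bonds form: C1-O7 and O4-C6. What happens to the bonds already there? C1-N3 drops to a double bond, and O7-C6 drops to a single bond. What is new in the product? `COC(=O)[C@@:6]1(C(F)(F)F)[O:7][CH:1]=[N:3][O:4]1` has a new ring, closed by those two bonds, with no formal charge on N3 or O4. C6 now bears O4 and O7 beside its two groups and is a stereocentre, and C1 bears O7 beside its hydrogen. One level throughout, B3LYP-D3(BJ)/def2-SVP, geometries and harmonic frequencies included; 298.15 K, ideal gases at 1 atm each; in this class two molecules meet at the saddle point; each barrier is taken from the separated molecules. Three terms lead from the electronic barrier to the free energy of activation: zero-point energy, thermal enthalpy, and minus the temperature times the entropy, each as a change. In electronic energy the barrier is 6.3 kcal/mol, in free energy 19.4 kcal/mol: this step's correction comes to +13.1 kcal/mol. By itself the entropy term is +12.7 kcal/mol: two molecules that moved freely are one unit at the saddle point, and that motion is now vibration. Over 69 counted steps of the class: a median correction of +13.7 kcal/mol, +12.7 kcal/mol to +14.7 kcal/mol for four in five; this step's correction lies inside that range. With 13.7 kcal/mol added, the electronic barrier met the barrier in free energy within 1.0 kcal/mol in at least four of five counted steps; the same serves for a further step of the class. Checked on this step itself: 20.0 kcal/mol from the rule, 19.4 kcal/mol from the calculation, a distance of 0.6 kcal/mol, inside the margin.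

How often such an estimate holds was counted on some computed cases of the class; for further cases it may hold less often.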